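Exam question: in the step `C[S@@:1]([CH2:6][C:9](c1ncco1)=[CH2:3])=[O:8]>>C[S:1][O:8][CH2:3][C:9](c1ncco1)=[CH2:6]`, which bonds change between which atoms, and what barrier does the calculation give for it?

The bond C3-O8 has to be made and the bond C6-S1 has to be broken. As drawn, from left to right, this step is a [2,3]-sigmatropic rearrangement of an allylic sulfoxide or selenoxide (the Mislow-Evans type).

The reactant `[CH2:3]=[C:9]([CH2:6][S@:1](C)=[O:8])c1ncco1` has a sulfur centre, S1, with three groups drawn on it: a methyl group, the oxygen O8 by a double bond, and the methylene carbon C6. S1 is drawn as a stereocentre with one defined configuration. C6 is joined to C9, and C9 is joined by a double bond to the terminal methylene carbon C3. The carbons C6, C9 and C3 make up the allyl unit of the reactant, with C6 at the end bound to sulfur and C3 at the alkene end. C9 also bears an oxazole ring through the ring carbon that stands between the ring nitrogen and the ring oxygen. That ring is drawn the same on both sides of the arrow and takes part in none of the bond changes; the methyl group on S1 stays in place as well. Both molecules are drawn neutral.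

Beyond the two bonds named, three others change their order: S1-O8 drops to a single bond, C3-C9 drops to a single bond, and C9-C6 rises to a double bond. At the saddle point the reacting atoms form a ring of five atoms, in the sequence S1, O8, C3, C9, C6.

In the product `[CH2:6]=[C:9]([CH2:3][O:8][S:1]C)c1ncco1` the new C3-O8 bond makes O8 the link between S1 and C3; S1 bears the methyl group and O8 alone and carries no stereo mark, and C6 is now the terminal methylene carbon of the alkene unit on C9.

On geometries from B3LYP-D3(BJ)/def2-SVP throughout: electronic energies in the gas phase, with barriers from the reactant at its lowest located minimum. This step's barrier is 16.3 kcal/mol at B3LYP-D3(BJ)/def2-SVP and 27.7 kcal/mol at ωB97M-V/def2-TZVP: it moves by +11.4 kcal/mol. The class's own record, 114 steps computed alike: a median move of +12.1 kcal/mol, eight of ten from +7.4 kcal/mol to +13.5 kcal/mol: this step lies inside that span. Add the class's median to a barrier at B3LYP-D3(BJ)/def2-SVP: in eight of ten or more of these steps the sum lay within 4.7 kcal/mol of the barrier at ωB97M-V/def2-TZVP; on a next step of the class allow for as much. On this step itself 16.3 kcal/mol with the median added gives 28.4 kcal/mol, 0.7 kcal/mol from the 27.7 kcal/mol at ωB97M-V/def2-TZVP: within that allowance; with nothing added the two barriers lie 11.4 kcal/mol apart; this step is itself among the 114 steps counted.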